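Student: How close can somebody come to this fragmentation's barrier and transition-state geometry from the drawn structures alone?

Let us begin with what the forecaster could see, and what not. It had the reaction itself, `C=[C:8]([C:1](N)=O)[NH:4][NH2:3]>>N[CH:1]=O.[H]/[N:3]=[NH+:4]\[C-:8]=C`, the bonds that change, the level of theory and the medium. It had no energy, no length and no bond order from the calculation. The starting molecule `C=[C:8]([C:1](N)=O)[NH:4][NH2:3]` carries an amide group and a hydrazine group on the same alkene carbon, C8. In the step C1-C8 breaks, N3-H3 breaks, and C1-H3 forms. The hydrogen H3 therefore travels from the terminal nitrogen to the amide carbon. One fragment is `N[CH:1]=O`. The other is `[H]/[N:3]=[NH+:4]\[C-:8]=C`, drawn with a positive formal charge on N4 and a negative one on C8. The reacting atoms H3, N3, N4, C8 and C1 form a ring of five atoms at the transition state.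

Now the reasoning. The forecaster reasoned that a hydrogen passed around so small a ring could not lie in a straight line between the atom it leaves and the atom it joins. It expected such a transfer to be costly in itself. The forecaster pictured the hydrogen moving toward the carbonyl carbon with its electrons, and it thought that this carbon would accept them poorly. The alkene unit that includes C8 was expected to spread the developing negative charge only to a limited degree. The forecaster judged the charge-separated fragment to be rich in energy beside the neutral starting molecule, and it expected no help from a surrounding medium. From an intrinsically costly transfer and a costly product, it expected a large barrier. The same argument about the product led the forecaster to expect a late transition state, with the carbon-carbon bond stretched a long way and the N-H bond clearly lengthened.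

Turn to the geometry that the calculation gives. The carbon-carbon bond begins as C1-C8 at 1.51 Å at the reactant end of the path, and the optimised saddle point has C1-C8 at 2.12 Å at the transition state. For this distance, the forecast of 2.15 Å for C1-C8 came out 0.03 Å too long, which counts as a hit. The bond from nitrogen to the migrating hydrogen starts as N3-H3 at 1.02 Å at the reactant end of the path and is found as N3-H3 at 1.52 Å at the transition state. The forecast of 1.35 Å for N3-H3 came out 0.17 Å too short. The new bond to carbon appears as C1-H3 at 1.26 Å, on its way to C1-H3 at 1.12 Å at the product end of the path.

Lengths are one way to ask how far a bond has come; bond orders are another. A word on definitions: bond orders are Wiberg bond orders in the IAO basis and charges are IAO charges, at B3LYP-D3(BJ)/def2-SVP. At the saddle point the calculation finds C1-H3 with a bond order of 0.60 at the transition state, beside C1-C8 with a bond order of 0.34 and N3-H3 with a bond order of 0.31. The nitrogen-nitrogen link shows up as N4-N3 with a bond order of 1.24. Counted as progress, on average the three forming and breaking bonds stand at 67% of their change in bond order. The measure of evenness among the bonds is a synchronicity of 0.99 at the transition state, and the path has a single stage. On where the saddle point lies along the path, the blind forecast that the transition state would be late holds: the transition state is late.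

What remains is the energy, and a convention comes with it: the level is ωB97M-V/def2-TZVP//B3LYP-D3(BJ)/def2-SVP in the gas phase and the energies are given in electronic energy, unless something else is named; a barrier is counted from the minimum at the reactant end of the path. The two ends of the path are separated by a reaction energy of 65.1 kcal/mol in electronic energy between the minima at the two ends of the path at ωB97M-V/def2-TZVP//B3LYP-D3(BJ)/def2-SVP in the gas phase. The functional used for the geometries yields a barrier in electronic energy above the minimum at the reactant end of the path at B3LYP-D3(BJ)/def2-SVP in the gas phase that comes to 79.6 kcal/mol. A second functional on the same structures yields a barrier in electronic energy above the minimum at the reactant end of the path at M06-2X/def2-TZVP//B3LYP-D3(BJ)/def2-SVP in the gas phase that comes to 86.5 kcal/mol. The reference value for this step is a barrier in electronic energy above the minimum at the reactant end of the path at ωB97M-V/def2-TZVP//B3LYP-D3(BJ)/def2-SVP in the gas phase that comes to 85.8 kcal/mol. Against that value, the blind forecast of 56.0 kcal/mol for the barrier in electronic energy above the minimum at the reactant end of the path at ωB97M-V/def2-TZVP//B3LYP-D3(BJ)/def2-SVP in the gas phase came out 29.8 kcal/mol too low.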